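How high a barrier separates the aryl radical in this amide from the alkene that its own nitrogen carries?

The step as drawn is `Fc1cc(c(N(C[CH:7]=[CH2:2])C(C2CCN(CC2)c2ncnc3sc(C)c(C)c32)=O)[c:1]c1)Cl>>c1(F)c[c:1]2[C@@H:7]([CH2:2])CN(C(C3CCN(c4ncnc5c4c(C)c(C)s5)CC3)=O)c2c(Cl)c1`.

As drawn, the step is a five-membered ring closure by an aryl radical onto an allyl group.

On the left, C1 is the radical carbon of the aryl ring, and it stands next to the ring carbon that bears the amide nitrogen. That nitrogen also carries the acyl group and the allyl group, whose alkene joins C7, the inner carbon, to C2, the terminal methylene. On the other side of the nitrogen-bearing carbon sits a ring carbon with chlorine, and the carbon para to the nitrogen bears fluorine.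

On the right, C7 is bonded to C1, and the radical carbon is C2, a methylene attached to C7. The drawing therefore asks for one new bond: C7-C1 forms, and C2-C7 becomes a single bond.

Two questions concern geometry. How long is the forming bond at the saddle point, and what length does the alkene bond take there? For the forming bond, the optimised structures have C7-C1 measuring 2.27 Å in the transition structure and C7-C1 at 1.52 Å at the path's end. For the alkene bond, the calculation finds C2-C7 measuring 1.32 Å in the path's first minimum, C2-C7 at 1.35 Å at the transition state and C2-C7 at 1.48 Å at the end of the path.

Now the energies: the measure is gas-phase free energy (1 atm, 298 K, Grimme's treatment of low modes), from the reactant-side minimum. OrbMol v2 (a neural network potential) yielded geometries and energies.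

How high, then, does the step stand? The computation gives a barrier that comes to 5.4 kcal/mol. And where does the step finish? The ring closure comes with a reaction energy of -30.1 kcal/mol between the path's two minima. One starting conformer underlies the barrier. The potential was trained to match ωB97M-V with def2-TZVPD.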